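I start from the drawing: `C[c:1]1oc(=O)[cH:3][cH:5][cH:7]1.CC(=O)[C:4]#[CH:2]>>CC(=O)[C:4]1=[CH:2][C@:1]2(C)OC(=O)[C@H:3]1[CH:5]=[CH:7]2`. C1 carries a methyl group and the ring oxygen. C3 stands next to the lactone carbonyl carbon. C4 carries the acetyl group, and C2 carries a hydrogen. Two bonds must form: C3-C4 and C1-C2.

As drawn, from left to right, this step is a Diels-Alder reaction of a 2-pyrone with an alkyne.

How high is the barrier? The forecaster reasoned that the ketone on C4 would make C2 the electrophilic end. It mistakenly thought the methyl group and the ring oxygen would make C1 the nucleophilic end, when they in fact make the far end of the diene, C3, the nucleophilic one. On that mistaken premise, the match should lower the barrier. The forecaster assumed that the pyrone would have to pucker and surrender its delocalization. It argued that the alkyne would be a poor partner because its linear geometry would have to bend. The forecaster judged that the barrier should land somewhat above that of a simple activated pair.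

The forecaster reasoned that trading two pi bonds for two sigma bonds should make the step strongly downhill. It expected the lost delocalization and the bridged bicycle to take back a large share. It concluded that the step should stay clearly exothermic.

Now I need a number. Barriers are counted from the separated molecules; unless something else is named they are given in electronic energy, in the gas phase, at ωB97M-V/def2-TZVP//B3LYP-D3(BJ)/def2-SVP. For this saddle point the calculation gives a barrier in electronic energy above the separated molecules at ωB97M-V/def2-TZVP//B3LYP-D3(BJ)/def2-SVP in the gas phase that comes to 19.4 kcal/mol. The blind forecast of 26.0 kcal/mol for the barrier in electronic energy above the separated molecules at ωB97M-V/def2-TZVP//B3LYP-D3(BJ)/def2-SVP in the gas phase came out 6.6 kcal/mol too high.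

I go through the kinds of energy. Zero-point energy comes next, with a barrier in electronic energy with zero-point energy above the separated molecules at ωB97M-V/def2-TZVP//B3LYP-D3(BJ)/def2-SVP in the gas phase that comes to 20.3 kcal/mol. Enthalpy brings a barrier in enthalpy above the separated molecules at ωB97M-V/def2-TZVP//B3LYP-D3(BJ)/def2-SVP in the gas phase that comes to 19.7 kcal/mol. Free energy gives a barrier in free energy (harmonic, 1 atm) above the separated molecules at ωB97M-V/def2-TZVP//B3LYP-D3(BJ)/def2-SVP in the gas phase that comes to 33.8 kcal/mol.

Grimme's treatment places each vibration's entropy between that of a harmonic oscillator and that of a free rotor, the softer vibration nearer the rotor, while zero-point energy and enthalpy stay harmonic. With it I have a barrier in free energy (low modes after Grimme, 1 atm) above the separated molecules at ωB97M-V/def2-TZVP//B3LYP-D3(BJ)/def2-SVP in the gas phase that comes to 34.3 kcal/mol.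

Now the standard state. The harmonic treatment gives a barrier in free energy (harmonic, 1 M) above the separated molecules at ωB97M-V/def2-TZVP//B3LYP-D3(BJ)/def2-SVP in the gas phase that comes to 31.9 kcal/mol. Grimme's treatment gives a barrier in free energy (low modes after Grimme, 1 M) above the separated molecules at ωB97M-V/def2-TZVP//B3LYP-D3(BJ)/def2-SVP in the gas phase that comes to 32.4 kcal/mol.

I keep the geometries and swap the method. On the geometries optimised at B3LYP-D3(BJ)/def2-SVP, the saddle point's and those of the minima on both sides, the barrier in electronic energy above the separated molecules in the gas phase comes to 15.0 kcal/mol at B3LYP-D3(BJ)/def2-SVP, 17.9 kcal/mol at M06-2X/6-311+G(d,p), 18.7 kcal/mol at ωB97X-D/def2-SVP and 19.4 kcal/mol at ωB97M-V/def2-TZVP. Against the geometry's own level, going from B3LYP-D3(BJ)/def2-SVP to M06-2X/6-311+G(d,p)//B3LYP-D3(BJ)/def2-SVP, in electronic energy in the gas phase, raises the barrier, counted from the separated molecules, by 2.9 kcal/mol. Likewise, going from B3LYP-D3(BJ)/def2-SVP to ωB97X-D/def2-SVP//B3LYP-D3(BJ)/def2-SVP, in electronic energy in the gas phase, raises the barrier, counted from the separated molecules, by 3.7 kcal/mol.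

Solvent comes last. Going from the gas phase to a conductor-like polarizable continuum model of toluene at B3LYP-D3(BJ)/def2-SVP, in electronic energy, moves the barrier, counted from the separated molecules, by 0.7 kcal/mol, which counts as about the same. Next, going from the gas phase to the SMD (solvation model based on density) continuum model of toluene at B3LYP-D3(BJ)/def2-SVP, in electronic energy, raises the barrier, counted from the separated molecules, by 1.1 kcal/mol. Finally, going from the gas phase to a conductor-like polarizable continuum model of acetonitrile at B3LYP-D3(BJ)/def2-SVP, in electronic energy, raises the barrier, counted from the separated molecules, by 1.3 kcal/mol.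

Where does the step lead? I read a reaction energy in electronic energy between the minima at the two ends of the path at ωB97M-V/def2-TZVP//B3LYP-D3(BJ)/def2-SVP in the gas phase that comes to -35.3 kcal/mol. The same ends give a reaction energy in electronic energy between the minima at the two ends of the path at B3LYP-D3(BJ)/def2-SVP in the gas phase that comes to -31.3 kcal/mol. The two sides also have a reaction energy in electronic energy between the separate, relaxed molecules of the two sides at ωB97M-V/def2-TZVP//B3LYP-D3(BJ)/def2-SVP in the gas phase that comes to -42.4 kcal/mol. For the energy of the whole step, the blind forecast of -22.0 kcal/mol for the reaction energy in electronic energy between the separate, relaxed molecules of the two sides at ωB97M-V/def2-TZVP//B3LYP-D3(BJ)/def2-SVP in the gas phase came out 20.4 kcal/mol too high.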